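Which bonds have to be made and broken in `C[C:8]#[N+:9][O-:7].COC[C:6]#[N:3]>>COC[c:6]1[o:7][n:9][c:8](C)[n:3]1`?

As drawn, from left to right, this step is a 1,3-dipolar cycloaddition of a nitrile oxide to a nitrile.

Two bonds have to be made: C8-N3 and O7-C6. No bond is lost outright, and the atoms that stay joined are C8 to N9, N9 to O7, and N3 to C6.

Take the partners one at a time. In `C[C:8]#[N+:9][O-:7]` a chain of three reacting atoms runs from C8 through N9 to O7. C8 carries a methyl group and has a triple bond to N9. N9 bears a formal positive charge, and O7, at the end of the chain, bears a formal negative charge. In `COC[C:6]#[N:3]` C6 has a triple bond to N3. N3 is a terminal atom with no substituent, while C6 carries a methylene group that leads on to a methoxy group. Neither the methyl group on C8 nor the methoxy group takes part in the bond changes.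

Each new bond joins one end of the chain to one end of the nitrile's triple bond: C8 goes to N3, and O7 goes to C6. N9 gains no new partner. At the saddle point C8, N9, O7, C6 and N3 form a ring of five atoms.

The product `COC[c:6]1[n:3][c:8](C)[n:9][o:7]1` holds a new five-membered ring, closed by C8-N3 and O7-C6. C8-N9 and N3-C6 each drop to a double bond, the formal charges are gone, C6 now bears the methoxymethyl group, and C8 keeps its methyl group.

Geometries from B3LYP-D3(BJ)/def2-SVP; on them electronic energies in the gas phase, barriers from the separated molecules. Between B3LYP-D3(BJ)/def2-SVP and B3LYP-D3(BJ)/def2-TZVP this step's barrier moves by +2.2 kcal/mol: from 8.5 kcal/mol to 10.7 kcal/mol. Of its class 63 steps are computed alike: for them that move has a median of +2.6 kcal/mol, and eight of ten lie between +1.9 kcal/mol and +3.4 kcal/mol: this step lies inside that span. In eight of ten or more of these steps the class's median, added to the barrier at B3LYP-D3(BJ)/def2-SVP, gave the barrier at B3LYP-D3(BJ)/def2-TZVP to within 0.8 kcal/mol: on a next step of the class computed alike allow for that much. This step's own sum, 11.1 kcal/mol, misses its barrier at B3LYP-D3(BJ)/def2-TZVP by 0.4 kcal/mol: within the allowance; without the median added the miss is 2.2 kcal/mol; this step is one of the 63 steps counted.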